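Which bonds change in `C[N-:6][N+:7]#[C:1]c1ccccc1F.[CH2:5]=[O:8]>>C[N:6]1[N:7]=[C:1](c2ccccc2F)[O:8][CH2:5]1`, where does the transition state lie between the two ends, and how high is the barrier? On the left, C1 carries a phenyl ring with a fluorine on the ring carbon next to the point of attachment. N7 stands between C1 and N6 and has no substituent of its own; it bears the formal positive charge. N6 carries a methyl group and the formal negative charge. In the second molecule, C5 carries two hydrogens and is joined to O8 by a double bond. Partner A is `C[N-:6][N+:7]#[C:1]c1ccccc1F`, which bears C1, N6 and N7, and partner B is `[CH2:5]=[O:8]`, which bears C5 and O8. As drawn, from left to right, this step is a 1,3-dipolar cycloaddition of a nitrile imine to a carbonyl group.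

Two bonds must form, C1-O8 and N6-C5, and a five-membered ring of C1, N7, N6, C5 and O8 closes. O8-C5 drops to a single bond. C1-N7 is drawn as a triple bond on the left and as a double bond on the right. How long are the new bonds at the saddle point, where the reacting atoms form a ring of five atoms? The optimised structure has lengths of 2.23 Å for C1-O8 and 2.08 Å for N6-C5 at the transition state. The product has C1-O8 at 1.38 Å at the product end of the path and N6-C5 at 1.46 Å.

How far has each new bond come? Bond orders are Wiberg bond orders in the IAO basis and charges are IAO charges, at B3LYP-D3(BJ)/def2-SVP. The bond order of C1-O8 at the transition state, 0.19, is smaller than that of N6-C5, 0.36. C1-O8 has covered 18% of the way to its product bond order at the transition state, and N6-C5 has covered 33% of the way to its product bond order. On average the two forming bonds stand at 26% of their change in bond order. The saddle point also shows a C1-N7 bond order of 2.15, an O8-C5 bond order of 1.62 and an N6-N7 bond order of 1.35. Where, then, does this point lie on the path? This is an early transition state, and the path has a single stage.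

Now the energies. Unless something else is named, an energy here is a free energy (low modes after Grimme, 1 M) at ωB97M-V/def2-TZVP on geometries from B3LYP-D3(BJ)/def2-SVP in the gas phase and a barrier is counted from the complex of the two partners. The climb comes out as a barrier of 6.3 kcal/mol above the complex of the two partners, in free energy (low modes after Grimme, 1 M) at ωB97M-V/def2-TZVP//B3LYP-D3(BJ)/def2-SVP in the gas phase. Which orbital pair of the two partners stands closer in energy? The gap from the HOMO of partner B to the LUMO of partner A at B3LYP-D3(BJ)/def2-SVP, 5.8 eV, is larger than the gap from the HOMO of partner A to the LUMO of partner B at B3LYP-D3(BJ)/def2-SVP, 4.5 eV. What does it cost to bend each partner into its shape at the saddle point? The electronic distortion energy of partner B at B3LYP-D3(BJ)/def2-SVP in the gas phase, 4.9 kcal/mol, is smaller than that of partner A, 13.6 kcal/mol. What acts against that cost? The calculation finds an electronic interaction energy of -22.5 kcal/mol between the two distorted partners at the transition state at B3LYP-D3(BJ)/def2-SVP in the gas phase. Where does the step end? The path closes with a reaction energy of -50.8 kcal/mol between the minima at the two ends of the path, in free energy (low modes after Grimme, 1 M) at ωB97M-V/def2-TZVP//B3LYP-D3(BJ)/def2-SVP in the gas phase.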